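What happens in `CC(C)C[C:7]([C:4](C)=[O:8])=[C:10]=[O:1].[CH2:6]=[O:9]>>CC(C)C[C:7]1=[C:4](C)[O:8][CH2:6][O:9][C:10]1=[O:1]`, and how high is the barrier of this step?

O8-C6 and C10-O9 are the two new bonds to be made, while O8-C4, C7-C10 and C6-O9 are double bonds, and each drops to a single bond. The step drawn here, read from left to right, is a [4+2] cycloaddition of an alpha-oxoketene with a carbonyl compound to a 1,3-dioxin-4-one.

Start with the ketene, `C[C:4](=[O:8])[C:7](=[C:10]=[O:1])CC(C)C`. C10 is its central carbon, double-bonded to C7 on one side and to O1 on the other. C7 carries two groups as drawn: an isobutyl group, attached through its methylene carbon, and an acetyl group. The carbonyl carbon of that acetyl group is C4, which bears a methyl group and the double-bonded oxygen O8. Reading along the chain, O8, C4, C7 and C10 stand in a row of four atoms, with O8 at one end and C10 at the other. C4-C7 is a single bond in this molecule.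

The other molecule is formaldehyde, `[CH2:6]=[O:9]`: C6 bears two hydrogens and is double-bonded to O9. Its two atoms bridge the ends of the row, C6 joining O8 and O9 joining C10. C4-C7 rises to a double bond in the same step.

The product, `C[C:4]1=[C:7](CC(C)C)[C:10](=[O:1])[O:9][CH2:6][O:8]1`, holds a new six-membered ring of C7, C4, O8, C6, O9 and C10. C6 is now a methylene carbon between O8 and O9; C4 keeps its methyl group and C7 its isobutyl group, at the two ends of the ring's carbon-carbon double bond; and C10 bears O9, C7 and the carbonyl oxygen O1.

The geometries come from B3LYP-D3(BJ)/def2-SVP; the barriers, electronic energies in the gas phase, count from the separated molecules. From M06-2X/def2-TZVP to ωB97M-V/def2-TZVP this step's barrier goes from 8.3 kcal/mol to 6.5 kcal/mol: by -1.8 kcal/mol. Its class, 56 steps computed alike, has a median of -1.6 kcal/mol for that change, with eight of ten from -2.1 kcal/mol to -1.0 kcal/mol: this step lies inside that span. In eight of ten or more of these steps the class's median, added to the barrier at M06-2X/def2-TZVP, gave the barrier at ωB97M-V/def2-TZVP to within 0.6 kcal/mol: on a next step of the class computed alike allow for that much. For this step the sum is 6.7 kcal/mol and the barrier at ωB97M-V/def2-TZVP 6.5 kcal/mol: 0.2 kcal/mol apart, within the allowance; taken as it is, the barrier at M06-2X/def2-TZVP misses that at ωB97M-V/def2-TZVP by 1.8 kcal/mol; this step is one of the 56 steps counted.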